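Student: Which number is "the barrier" of this step, when one saddle point carries several?

Tutor: Start with the drawing: `c1ccc([N+:4](=[CH2:9])[CH-:7]/[CH:6]=[CH:3]\[CH3:2])cc1>>c1ccc([N:4]([CH3:9])/[CH:7]=[CH:6]\[CH:3]=[CH2:2])cc1`. On the left, N4 carries the phenyl ring, the methylene carbon C9 and the chain carbon C7. N4 bears the positive charge and C7 the negative one. The chain runs C7, C6, C3, C2, and C2 at its end is a methyl carbon holding H2. On the right, C9 is a methyl carbon on N4. The H2-C2 bond breaks and the H2-C9 bond forms.

As drawn, from left to right, this step is a [1,6] shift of hydrogen from a methyl group, cis to the dipole on the far carbon of the vinyl group, to the methylene end of a vinyl azomethine ylide, giving an N-methyl-1-aminodiene.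

What is open? How high is the saddle point, how far does its number move with the kind of energy, and from which minimum is it counted?

The level is ωB97M-V/def2-TZVP//B3LYP-D3(BJ)/def2-SVP in the gas phase, the energies are given in electronic energy and a barrier is counted from the reactant at its lowest located minimum, unless something else is named. In this convention, the step has a 7.5 kcal/mol barrier at ωB97M-V/def2-TZVP//B3LYP-D3(BJ)/def2-SVP in the gas phase, in electronic energy, above the reactant at its lowest located minimum.

Now go from one kind of energy to the next. The series continues with a 6.1 kcal/mol barrier at ωB97M-V/def2-TZVP//B3LYP-D3(BJ)/def2-SVP in the gas phase, in electronic energy with zero-point energy, above the reactant at its lowest located minimum. At B3LYP-D3(BJ)/def2-SVP in the gas phase, electronic energy with zero-point energy in place of electronic energy lowers the barrier, counted from the reactant at its lowest located minimum, by 1.4 kcal/mol. Then comes a 5.1 kcal/mol barrier at ωB97M-V/def2-TZVP//B3LYP-D3(BJ)/def2-SVP in the gas phase, in enthalpy, above the reactant at its lowest located minimum. At B3LYP-D3(BJ)/def2-SVP in the gas phase, enthalpy in place of electronic energy lowers the barrier, counted from the reactant at its lowest located minimum, by 2.4 kcal/mol. The next entry is a 7.7 kcal/mol barrier at ωB97M-V/def2-TZVP//B3LYP-D3(BJ)/def2-SVP in the gas phase, in free energy (harmonic, 1 atm), above the reactant at its lowest located minimum. At B3LYP-D3(BJ)/def2-SVP in the gas phase, free energy (harmonic, 1 atm) in place of electronic energy moves the barrier, counted from the reactant at its lowest located minimum, by 0.2 kcal/mol: the two values count as about the same.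

The treatment of low modes after Grimme gives each vibration an entropy between that of a harmonic oscillator and that of a free rotor, nearer the rotor the softer the vibration, while zero-point energy and enthalpy stay harmonic. That treatment gives a 7.3 kcal/mol barrier at ωB97M-V/def2-TZVP//B3LYP-D3(BJ)/def2-SVP in the gas phase, in free energy (low modes after Grimme, 1 atm), above the reactant at its lowest located minimum.

What does the standard state do? The molar choice gives a 7.7 kcal/mol barrier at ωB97M-V/def2-TZVP//B3LYP-D3(BJ)/def2-SVP in the gas phase, in free energy (harmonic, 1 M), above the reactant at its lowest located minimum. With the low modes treated as above, the step shows a 7.3 kcal/mol barrier at ωB97M-V/def2-TZVP//B3LYP-D3(BJ)/def2-SVP in the gas phase, in free energy (low modes after Grimme, 1 M), above the reactant at its lowest located minimum.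

From where is the count made? The minimum at the reactant end of the path is a starting point of its own, and the calculation places a 5.0 kcal/mol barrier at ωB97M-V/def2-TZVP//B3LYP-D3(BJ)/def2-SVP in the gas phase, in electronic energy, above the minimum at the reactant end of the path on the step.

Where does the step lead? The step has a -29.5 kcal/mol reaction energy at ωB97M-V/def2-TZVP//B3LYP-D3(BJ)/def2-SVP in the gas phase, in electronic energy, between the minima at the two ends of the path. The step also shows a -25.6 kcal/mol reaction energy at B3LYP-D3(BJ)/def2-SVP in the gas phase, in electronic energy, between the minima at the two ends of the path.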